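`Fc1ccc(-c2ccccc2[C:8]2=[CH:7][C:5](=[O:6])[C:9](=[O:10])[O:1]2)cc1`

In both molecules the reacting atoms form a five-membered ring: O1, C9, C5, C7 and C8. C9 carries the carbonyl oxygen O10, C5 carries the carbonyl oxygen O6, and C7 is joined to C8 by a double bond. A benzene ring stands on C8, and the group that is changed stands on the ring carbon next to the one that bears C8. It is the 4-fluorophenyl group in `[O:6]=[C:5]1[CH:7]=[C:8](c2ccccc2-c2ccc(F)cc2)[O:1][C:9]1=[O:10]` and the 1,3-dioxolan-2-yl group in `O=C1C=C(c2ccccc2C2OCCO2)OC1=O`. The changed group sits further off, on no reacting atom and next to none.

What has to happen in the step? O1-C9 and C9-C5 break, and C9 leaves with O10 as carbon monoxide. O1-C8 rises to a double bond, C7-C8 drops to a single bond, C5-C7 rises to a double bond, and C9-O10 rises to a triple bond. For the 4-fluorophenyl member the whole change is `Fc1ccc(-c2ccccc2[C:8]2=[CH:7][C:5](=[O:6])[C:9](=[O:10])[O:1]2)cc1>>Fc1ccc(-c2ccccc2[C:8]([CH:7]=[C:5]=[O:6])=[O:1])cc1.[C-:9]#[O+:10]`.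

What would the changed group do to the barrier? The forecaster reasoned that C8 would become electron-poor as O1-C9 broke. It thought that an oxygen of the 1,3-dioxolan-2-yl group could sit close to C8 and O1 and stabilise the transition state a little. The 4-fluorophenyl group was expected to offer no lone pair near the reacting carbonyl. The forecaster concluded that the 1,3-dioxolan-2-yl member should have the lower barrier, and that the remote position of the group should keep the gap between the two small.

Energies are given in electronic energy at ωB97M-V/def2-TZVP//B3LYP-D3(BJ)/def2-SVP in the gas phase, unless something else is named, and a barrier is counted from the reactant at its lowest located minimum. The blind forecast that the 1,3-dioxolan-2-yl member would have the lower barrier does not hold: the barrier in electronic energy above the reactant at its lowest located minimum at ωB97M-V/def2-TZVP//B3LYP-D3(BJ)/def2-SVP in the gas phase for the 4-fluorophenyl member, 27.9 kcal/mol, is lower than that for the 1,3-dioxolan-2-yl member, 29.1 kcal/mol. Set side by side, the barrier in electronic energy above the reactant at its lowest located minimum at ωB97M-V/def2-TZVP//B3LYP-D3(BJ)/def2-SVP in the gas phase of the 4-fluorophenyl member lies 1.2 kcal/mol below that of the 1,3-dioxolan-2-yl member. As for the size of the gap, the blind forecast of 1.5 kcal/mol for the gap by which the 1,3-dioxolan-2-yl member would lie below the other, both barriers taken in electronic energy above the reactant at its lowest located minimum at ωB97M-V/def2-TZVP//B3LYP-D3(BJ)/def2-SVP in the gas phase, came out 2.7 kcal/mol too large.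

What do the two transition states look like? By bond order is meant the Wiberg bond order in the IAO basis, at B3LYP-D3(BJ)/def2-SVP. Taking the two breaking bonds in turn, O1-C9 and then C9-C5, the two members are about the same in the O1-C9 distance, the C9-C5 distance, the share of its change in bond order that O1-C9 has made and the share of its change in bond order that C9-C5 has made, all at the transition state.

How evenly do these two bonds break within each member? At the transition state of the 4-fluorophenyl member, O1-C9 is further along than C9-C5, and O1-C9 is further along than C9-C5 at the transition state of the 1,3-dioxolan-2-yl member.

Where on the path does the saddle point stand? In the calculation, the transition state is late in both members.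

And where does the step end, with carbon monoxide gone? For that end point, the reaction energy in electronic energy between the separate, relaxed molecules of the two sides at ωB97M-V/def2-TZVP//B3LYP-D3(BJ)/def2-SVP in the gas phase for the 1,3-dioxolan-2-yl member, 14.4 kcal/mol, and that for the 4-fluorophenyl member, 13.7 kcal/mol, are about the same.

One question remains: how do the two barriers stand at the level of the geometries? The barrier in electronic energy above the reactant at its lowest located minimum at B3LYP-D3(BJ)/def2-SVP in the gas phase for the 1,3-dioxolan-2-yl member, 29.9 kcal/mol, is higher than that for the 4-fluorophenyl member, 28.4 kcal/mol.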